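The case is a single rearrangement, `C=C([C:7](O)=[O:2])[C:9](C)([CH:6]=C)[NH2:5]>>[H]/[N:5]=[C:9](\C)C(=C)[C:7](O)([OH:2])[CH:6]=C`, and the drawn structures already say which groups are involved. In the reactant `C=C([C:7](O)=[O:2])[C:9](C)([CH:6]=C)[NH2:5]` the carbon C9 carries four different neighbours: a methyl group, the amino nitrogen N5, the vinyl carbon C6, and the substituted carbon of a methylene-bearing alkene. That same alkene carbon holds the carboxylic acid group, whose carbon is C7 and whose carbonyl oxygen is O2. The hydrogen H5 sits on N5. C9 and C7 are thus separated by one carbon atom only, and the amino group and the acid group stand on neighbouring positions of the chain.

In the product `[H]/[N:5]=[C:9](\C)C(=C)[C:7](O)([OH:2])[CH:6]=C` the vinyl group has moved. C9-C6 breaks and C7-C6 forms, so that C6 ends on the former acid carbon. H5 moves as well: N5-H5 breaks and O2-H5 forms. C9-N5 rises to a double bond, giving an imine, and C7-O2 drops to a single bond, leaving C7 with two hydroxyl groups. The reacting atoms form a ring of six at the transition state.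

Three matters are open. Do the carbon shift and the hydrogen shift go side by side, or in sequence? Where on the path does the transition state lie? How high is the barrier?

Two conventions come ahead of any number: the bond orders are of Wiberg's kind, in the IAO basis, and the level is B3LYP-D3(BJ)/def2-SVP in the gas phase and the energies are given in electronic energy, unless something else is named; a barrier is counted from the minimum at the reactant end of the path.

The place to begin is the start of the stretch, where the thing to inspect is the distance of C6 from its old and its new partner and the position of H5 between nitrogen and oxygen: at 1% of the stretch of the path in which the bonds change the electronic energy at B3LYP-D3(BJ)/def2-SVP in the gas phase is 21.6 kcal/mol above the minimum at the reactant end of the path, with C7-C6 at 2.64 Å (bond order 0.01), O2-H5 at 1.91 Å (0.04), C9-C6 at 1.76 Å (0.84), N5-H5 at 1.02 Å (0.87).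

The next thing to look at is the top of the profile, with the same four contacts in view. As to its location, the transition state comes at 62% of the stretch of the path in which the bonds change. There the vinyl carbon stands between C9 and C7, and in detail at 62% of the stretch of the path in which the bonds change the electronic energy at B3LYP-D3(BJ)/def2-SVP in the gas phase is 62.3 kcal/mol above the minimum at the reactant end of the path, with C7-C6 at 2.18 Å (bond order 0.32), O2-H5 at 1.59 Å (0.16), C9-C6 at 2.60 Å (0.12), N5-H5 at 1.06 Å (0.73).

On the question of sequence the computed bond orders give a definite reply for the two carbon-carbon bonds: along the path C9-C6 changes before C7-C6. For the hydrogen, along the path N5-H5 lags behind C9-C6, and along the path N5-H5 and O2-H5 change together. What this shows concerns the departing bond at C9 relative to the other three changes; the calculation assigns no sequence between the new carbon-carbon bond and the hydrogen transfer, and none is claimed.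

There remains the height. The path itself yields a barrier in electronic energy above the minimum at the reactant end of the path at B3LYP-D3(BJ)/def2-SVP in the gas phase that comes to 62.3 kcal/mol. A single-point evaluation on the same geometries yields a barrier in electronic energy above the minimum at the reactant end of the path at ωB97M-V/def2-TZVP//B3LYP-D3(BJ)/def2-SVP in the gas phase that comes to 70.4 kcal/mol.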